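Problem as set. The step is `C[C:4](C)([OH:7])[C:8](=O)[NH:3]N>>C[C:4](C)([C:8](=O)[OH:7])[NH:3]N`: one molecule on each side, the hydroxy hydrazide `C[C:4](C)([OH:7])[C:8](=O)[NH:3]N` giving the hydrazino acid `C[C:4](C)([NH:3]N)[C:8](=O)[OH:7]`. How high is the barrier, and of C8-O7 and C4-N3, which has come further at the transition state? The convention for the answer: energies are given in electronic energy at B3LYP-D3/TZVP in the gas phase, unless something else is named, and a barrier is counted from the reactant as the data set optimised it on its own. The RGD1 data set gives the energies, at B3LYP-D3/TZVP; ours, on the set's geometries, are the bond orders and charges, at B3LYP-D3(BJ)/def2-SVP; the set assigned the saddle point to this reaction with a trained classifier, and it reports no path followed from it at a DFT level.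

Solution. I read the bonds off the drawn structures. In the reactant, O7 is the hydroxyl oxygen on C4, the carbon that carries the two methyl groups, and N3 is the hydrazide nitrogen on the carbonyl carbon C8. In the product the two groups have swapped carbons. Four bonds change: C4-N3 forms, C8-O7 forms, C4-O7 breaks, N3-C8 breaks. The carbon-carbon bond joining C4 and C8 is there on both sides. The reacting atoms C4, O7, C8 and N3 make a ring of four atoms at the saddle point.

What would one expect without a computer? The forecaster reasoned that a double shift through a four-centre arrangement should be costly. It reasoned that C8 would give up its amide conjugation with N3 while the new oxygen bond was only partly there. The forecaster thought the methyl groups would help somewhat by stabilising positive character at C4, and it thought the lone pairs on O7 and N3 would let these atoms bridge. The forecaster concluded that this relief should be too small to bring the barrier out of the range of forbidden four-centre shifts.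

For the climb the calculation gives a barrier in electronic energy at B3LYP-D3/TZVP in the gas phase (above the reactant as the data set optimised it on its own) that comes to 74.8 kcal/mol. On the barrier: the blind forecast of 65.0 kcal/mol for the barrier in electronic energy at B3LYP-D3/TZVP in the gas phase (above the reactant as the data set optimised it on its own) lies 9.8 kcal/mol under the calculated value.

Next question: how do the two sides compare in energy? The calculation gives a reaction energy in electronic energy at B3LYP-D3/TZVP in the gas phase (between the molecules of the two sides, each as the data set optimised it on its own) that comes to 3.0 kcal/mol. For the way back it gives a 71.8 kcal/mol reverse barrier in electronic energy at B3LYP-D3/TZVP in the gas phase (above the product as the data set optimised it on its own).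

Now the geometry at C8. The forecaster argued that the swap should be close to thermoneutral, so it expected the partial bonds to be roughly symmetric. The forecaster pictured both bonds at C8 as stretched to the same partly made length.

The saddle point of the calculation shows C4-N3 at 2.39 Å and C8-O7 at 1.56 Å and C4-O7 at 2.20 Å and N3-C8 at 1.49 Å at the transition state. On the forming bond at C8: the forecast of 1.95 Å for C8-O7 is 0.39 Å longer than the calculated value. On the breaking bond at C8: the forecast of 1.95 Å for N3-C8 is 0.46 Å longer than the calculated value.

How far has each bond come? A note on terms: by bond order is meant the Wiberg bond order in the IAO basis, by charge the IAO charge, at B3LYP-D3(BJ)/def2-SVP on the data set's geometries. For the two forming bonds, the bond order of C4-N3 at the transition state, 0.14, is smaller than that of C8-O7, 0.68. For the two breaking bonds, the bond order of N3-C8 at the transition state, 0.89, is larger than that of C4-O7, 0.22. As shares of the change: C8-O7 has made 60% of its change in bond order at the transition state, and C4-N3 has made 14% of its change in bond order. On the breaking side, C4-O7 has made 79% of its change in bond order, and N3-C8 has made 29% of its change in bond order. Over the whole set, on average the four forming and breaking bonds stand at 46% of their change in bond order, and the transition state is central.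

Where does the charge sit in the ring? The calculation puts 0.27 e on C4 at the transition state and -0.60 e on O7, next to 0.47 e on C8 and -0.34 e on N3.

Answer: a barrier of 74.8 kcal/mol in electronic energy at B3LYP-D3/TZVP in the gas phase (above the reactant as the data set optimised it on its own); C8-O7 further along than C4-N3 at the transition state.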